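What has to happen for `C[C@@H:8](c1ncco1)[OH:3].CC(C)[CH:9]=[O:6]>>C[C:8](c1ncco1)=[O:3].CC(C)[CH2:9][OH:6]` to go, and how high is the barrier?

The step drawn here, read from left to right, is an uncatalysed transfer of two hydrogens from an alcohol to a carbonyl group.

H8-C9 and H3-O6 are the two bonds that form. H8-C8 and O3-H3 are the two bonds that break. C8-O3 rises to a double bond. C9-O6 drops to a single bond.

Let us read the two reactants slowly, beginning with the alcohol, `C[C@H:8]([OH:3])c1ncco1`. C8 carries four different groups: a methyl group, H8, the oxygen O3 with H3 on it, and a carbon of a five-membered ring. C8 is a stereocentre, drawn as one configuration. The ring holds one oxygen, one nitrogen and three carbons, and the carbon joined to C8 lies between the ring nitrogen and the ring oxygen. The ring has two double bonds as drawn and carries one substituent, the carbon C8. None of its own bonds stands among those that change.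

The partner is the aldehyde, `CC(C)[CH:9]=[O:6]`. C9 carries one hydrogen, a double bond to O6, and an isopropyl group, which is a carbon bearing two methyl groups and one hydrogen. O6 has no hydrogen on it in this molecule. Neither reactant carries a formal charge.

Now follow the two hydrogens through the drawing. H8 is bonded to carbon on both sides of the arrow, to C8 on the left and to C9 on the right. H3 is bonded to oxygen on both sides, to O3 on the left and to O6 on the right.

The products are the ketone `C[C:8](=[O:3])c1ncco1` and the primary alcohol `CC(C)[CH2:9][OH:6]`. In the ketone, C8 bears O3 through a double bond, with the methyl group and the ring as its two other neighbours, and it is no stereocentre. In the primary alcohol, C9 bears two hydrogens, the former H8 among them, along with the isopropyl group and O6, and O6 bears the former H3.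

In this class two molecules meet at the saddle point; level, geometries and harmonic frequencies: B3LYP-D3(BJ)/def2-SVP; ideal gases, 298.15 K, 1 atm each; barriers count from the separated molecules.

The Gibbs free energy of activation is the electronic barrier plus the changes in zero-point energy and thermal enthalpy, plus the entropy term, which is minus the temperature times the change in entropy.

18.5 kcal/mol in electronic energy, 28.8 kcal/mol in free energy: a correction of +10.3 kcal/mol.

By itself the entropy term is +13.8 kcal/mol: two molecules that moved freely are one unit at the saddle point, and that motion is now vibration.

91 reactions of the class are counted: their median correction is +9.7 kcal/mol, and four of five run from +8.9 kcal/mol to +10.4 kcal/mol; here it lies inside that range.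

Adding 9.7 kcal/mol to the electronic barrier of each of these reactions gave the one in free energy to within 0.8 kcal/mol in at least four cases in five: the margin to keep.

This reaction's own sum, 28.2 kcal/mol, misses the computed 28.8 kcal/mol by 0.6 kcal/mol: inside the margin. This step's electronic barrier is better taken from ωB97M-V/def2-TZVP, which on the same geometries gives 28.1 kcal/mol.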